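How high is the barrier of the step `Cc1ccc[n:7]c1.C/C=C/[CH2:1][Br:9]>>C/C=C/[CH2:1][n+:7]1cccc(C)c1.[Br-:9]`, and what does its transition state look like?

The forecaster pictured a backside displacement at a primary carbon, with the ring nitrogen N7 coming in and bromide leaving. As drawn, from left to right, this step is a Menshutkin-type alkylation of an azine at nitrogen by an alkyl halide. Partner A is `Cc1ccc[n:7]c1`, which bears N7, and partner B is `C/C=C/[CH2:1][Br:9]`, which bears C1 and Br9. The ring of partner A has six atoms, and one ring carbon stands between N7 and the carbon that bears the methyl group. In partner B, C1 carries Br9 and is joined to one end of a trans double bond, whose far end bears a second methyl group. N7-C1 forms and C1-Br9 breaks in the same step.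

The forecaster reasoned that the double bond next to C1 should lower the barrier. The forecaster argued that the p character developing at C1 in the trigonal transition state would spread into the alkene. The methyl group on the ring was expected to add a mild inductive push to N7. The forecaster reasoned that a barrier counted from the complex of the two partners should carry little of the entropic penalty. The forecaster inferred a figure for that barrier from like pairs of azines and activated primary bromides in a polar medium. For the geometry the forecaster expected long bonds and a roughly symmetric share of bond order. The forecaster judged that C1-Br9 would be stretched and that N7-C1 would still be long against its product value. The forecaster concluded that the transition state would be central.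

Now the calculation, bond by bond. The path begins with C1-Br9 at 2.03 Å at the reactant end of the path and passes through C1-Br9 at 2.55 Å at the transition state. The forecast of 2.42 Å for C1-Br9 is 0.13 Å shorter than the calculated value and counts as a hit. The new bond is the next question. The optimised saddle point has N7-C1 at 2.42 Å. The forecast of 2.12 Å for N7-C1 is 0.30 Å shorter than the calculated value. The path ends with N7-C1 at 1.50 Å at the product end of the path.

How far have the two bonds come? The charges are IAO charges and the bond orders are of Wiberg's kind, in the IAO basis, at B3LYP-D3(BJ)/ma-def2-SVP (with p functions on hydrogen). The optimised saddle point has N7-C1 with a bond order of 0.18 at the transition state and C1-Br9 with a bond order of 0.42. The share of bond order is thus less symmetric than the forecaster expected. N7-C1 stands at 20% of its change in bond order, and C1-Br9 stands at 54% of its change in bond order. On average the two forming and breaking bonds stand at 37% of their change in bond order. The blind forecast that the transition state would be central does not hold: the saddle point is early. C1-Br9 is further along than N7-C1 at the transition state, and the calculation assigns a synchronicity of 0.53 at the transition state. Along the path C1-Br9 changes before N7-C1, and along the path the bonds change in one stage.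

The atoms at the reacting centre come next. On the leaving side stand Br9 with a charge of -0.17 e at the reactant end of the path and Br9 with a charge of -0.64 e at the transition state. On the attacking side stand N7 with a charge of -0.33 e at the reactant end of the path and N7 with a charge of -0.23 e at the transition state. At the carbon under attack stand C1 with a charge of -0.24 e at the reactant end of the path and C1 with a charge of -0.09 e at the transition state. Partner A has given up 0.16 e of charge at the transition state, and partner B has taken up 0.16 e of charge at the transition state.

The frontier orbitals of the two partners follow. Partner A offers the HOMO of partner A at -7.2 eV at B3LYP-D3(BJ)/ma-def2-SVP (with p functions on hydrogen) and the LUMO of partner A at -1.2 eV at B3LYP-D3(BJ)/ma-def2-SVP (with p functions on hydrogen). Partner B offers the HOMO of partner B at -7.1 eV at B3LYP-D3(BJ)/ma-def2-SVP (with p functions on hydrogen) and the LUMO of partner B at -1.3 eV at B3LYP-D3(BJ)/ma-def2-SVP (with p functions on hydrogen). The gap from the HOMO of partner A to the LUMO of partner B at B3LYP-D3(BJ)/ma-def2-SVP (with p functions on hydrogen), 5.9 eV, and the gap from the HOMO of partner B to the LUMO of partner A at B3LYP-D3(BJ)/ma-def2-SVP (with p functions on hydrogen), 5.9 eV, are about the same.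

Last come the energies. For these, barriers are counted from the complex of the two partners; unless something else is named they are given in free energy (low modes after Grimme, 1 M), in a conductor-like polarizable continuum model of acetonitrile, at ωB97M-V/def2-TZVP//B3LYP-D3(BJ)/ma-def2-SVP (with p functions on hydrogen); the geometries were optimised in that medium too. Over the whole step the calculation gives a reaction energy of -18.0 kcal/mol in free energy (low modes after Grimme, 1 M) between the minima at the two ends of the path at ωB97M-V/def2-TZVP//B3LYP-D3(BJ)/ma-def2-SVP (with p functions on hydrogen) in a conductor-like polarizable continuum model of acetonitrile. The saddle point can be taken apart into distortion and interaction. The 0.2 kcal/mol of electronic energy to distort partner A, the 10.1 kcal/mol of electronic energy to distort partner B and the electronic interaction energy of -5.7 kcal/mol between them add up to the barrier of 4.6 kcal/mol in electronic energy above the separated molecules at B3LYP-D3(BJ)/ma-def2-SVP (with p functions on hydrogen) in a conductor-like polarizable continuum model of acetonitrile. The barrier in question comes out as a 15.0 kcal/mol barrier in free energy (low modes after Grimme, 1 M) above the complex of the two partners at ωB97M-V/def2-TZVP//B3LYP-D3(BJ)/ma-def2-SVP (with p functions on hydrogen) in a conductor-like polarizable continuum model of acetonitrile. The blind forecast of 20.0 kcal/mol for the barrier in free energy (low modes after Grimme, 1 M) above the complex of the two partners at ωB97M-V/def2-TZVP//B3LYP-D3(BJ)/ma-def2-SVP (with p functions on hydrogen) in a conductor-like polarizable continuum model of acetonitrile lies 5.0 kcal/mol over the calculated value.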